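How much does it cost this aryl radical to reach the terminal carbon of its own allyl group? The step as drawn: `c1(cccc(Cl)c1)NC(N1C(C)=NN(C(=O)N(c2cc(Cl)cc[c:1]2)C[CH:8]=[CH2:9])C(C)=N1)=O>>N1=C(N(C(=O)N2C[CH:8][CH2:9][c:1]3ccc(cc32)Cl)N=C(N1C(=O)Nc1cccc(Cl)c1)C)C`. The change drawn is an attack of an aryl radical on an allyl group that makes a six-membered ring.

Reading the reactant: C1 is the aryl carbon with the open valence. It sits ortho to the ring carbon that bears the nitrogen, and para to the chlorine. That same nitrogen holds the allyl group and a carbonyl group, and the carbonyl links it to the heterocycle with its two methyl groups. The allyl group runs from a methylene on nitrogen to C8 and then to C9, the terminal methylene end.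

What has to change? One bond forms, C9-C1, and no bond breaks as drawn. C9-C8 turns into a single bond. In the product, C8 carries the open valence inside the new ring.

Two questions for the saddle point. How far apart are C1 and C9 there? And how does the alkene bond there compare with the same bond on either side?

The computation shows C9-C1 measuring 2.33 Å at the saddle, alongside C9-C8 measuring 1.34 Å at the transition state. For comparison, the two minima have C9-C8 at 1.32 Å at the reactant end of the path and C9-C8 measuring 1.49 Å at the path's end. The counterpart for the new bond is C9-C1 measuring 1.51 Å at the path's product end.

Now the cost. For the energies, barriers count from the minimum on the reactant side, as gas-phase electronic energy. Both geometries and energies stem from a neural network potential, OrbMol v2.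

How high is the climb? The answer for this aryl radical is a barrier of 4.2 kcal/mol. And where does the step finish? The balance is a -40.2 kcal/mol reaction energy between the path's two minima. The path was followed from one initial conformer. The potential stands in for ωB97M-V with def2-TZVPD.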